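Question: how high is the barrier of the step below, and how does that number depend on the starting point of the count, the level of theory and the medium?

In the reaction `C/[CH:6]=[CH:4]/[CH:5]=[CH2:3].Clc1ccc(C[CH:9]=[O:8])cc1>>C[C@@H:6]1[CH:4]=[CH:5][CH2:3][O:8][C@@H:9]1Cc1ccc(Cl)cc1`, a methyl group sits on C6, the end of the diene that bonds to the carbonyl carbon, while C3 at the other end is an unsubstituted methylene end. C9 is the aldehyde carbon, and it carries a hydrogen and a methylene link to a chlorophenyl ring. O8 has no substituent.

The step drawn here, read from left to right, is a hetero-Diels-Alder reaction of a diene with a heterodienophile.

Two bonds form, C6-C9 and C3-O8. Along the chain, C4-C5 rises to a double bond, while C6-C4 and C5-C3 drop to a single bond, and C9-O8 drops to a single bond as well. The product is a six-membered ring with one oxygen and one remaining alkene. At the transition state the reacting atoms form a ring of six atoms, and the path is endo.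

What should such a step cost? The forecaster judged the addition demanding without a catalyst. It reasoned that the carbonyl pi bond was strong and polarized. The forecaster thought the diene only modestly electron-rich, and it argued that the aldehyde had no activation beyond a weakly inductive chlorophenyl group. The forecaster expected the reaction to release energy, and it reasoned that the loss of the strong carbonyl pi bond would keep the gain under that of an all-carbon cycloaddition.

How high is the barrier, then? Unless something else is named, an energy here is an electronic energy at ωB97M-V/def2-TZVP on geometries from B3LYP-D3(BJ)/def2-SVP in the gas phase and a barrier is counted from the separated molecules. The calculation gives a barrier of 24.0 kcal/mol above the separated molecules, in electronic energy at ωB97M-V/def2-TZVP//B3LYP-D3(BJ)/def2-SVP in the gas phase. The blind forecast of 31.0 kcal/mol for the barrier in electronic energy above the separated molecules at ωB97M-V/def2-TZVP//B3LYP-D3(BJ)/def2-SVP in the gas phase came out 7.0 kcal/mol too high.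

That number depends on the zero. The two partners also form a complex, which offers a second starting point. That minimum comes with a barrier of 26.9 kcal/mol above the complex of the two partners, in electronic energy at ωB97M-V/def2-TZVP//B3LYP-D3(BJ)/def2-SVP in the gas phase. Counted from the complex of the two partners the barrier in electronic energy at B3LYP-D3(BJ)/def2-SVP in the gas phase is 4.6 kcal/mol higher than counted from the separated molecules. One caution: in a basis of this size each partner borrows the other's basis functions once the two are close, which lowers the complex and the transition state by a few kcal/mol against the separated molecules (basis-set superposition).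

Now the level of theory. On this question, one set of structures, the saddle point and the minima on both sides as optimised at B3LYP-D3(BJ)/def2-SVP, gives a barrier in electronic energy above the separated molecules in the gas phase of 17.7 kcal/mol at B3LYP-D3(BJ)/def2-SVP, 22.2 kcal/mol at B3LYP-D3(BJ)/def2-TZVP, 23.1 kcal/mol at ωB97X-D/6-311+G(d,p) and 24.0 kcal/mol at ωB97M-V/def2-TZVP. The shift against the geometry's own level comes next. With B3LYP-D3(BJ)/def2-SVP as the reference, B3LYP-D3(BJ)/def2-TZVP//B3LYP-D3(BJ)/def2-SVP gives a barrier, counted from the separated molecules, that is 4.5 kcal/mol higher, in electronic energy in the gas phase. With B3LYP-D3(BJ)/def2-SVP as the reference, ωB97X-D/6-311+G(d,p)//B3LYP-D3(BJ)/def2-SVP gives a barrier, counted from the separated molecules, that is 5.4 kcal/mol higher, in electronic energy in the gas phase.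

The medium comes last. Going from the gas phase to a conductor-like polarizable continuum model of acetonitrile at B3LYP-D3(BJ)/def2-SVP, in electronic energy, raises the barrier, counted from the separated molecules, by 2.9 kcal/mol, while going from the gas phase to the SMD (solvation model based on density) continuum model of acetonitrile at B3LYP-D3(BJ)/def2-SVP, in electronic energy, raises the barrier, counted from the separated molecules, by 3.2 kcal/mol. Going from the gas phase to a conductor-like polarizable continuum model of toluene at B3LYP-D3(BJ)/def2-SVP, in electronic energy, raises the barrier, counted from the separated molecules, by 1.6 kcal/mol, while going from the gas phase to the SMD (solvation model based on density) continuum model of toluene at B3LYP-D3(BJ)/def2-SVP, in electronic energy, raises the barrier, counted from the separated molecules, by 2.2 kcal/mol.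

Where the step leads is the final question. The path closes with a reaction energy of -18.3 kcal/mol between the minima at the two ends of the path, in electronic energy at ωB97M-V/def2-TZVP//B3LYP-D3(BJ)/def2-SVP in the gas phase. The same path shows a reaction energy of -16.4 kcal/mol between the minima at the two ends of the path, in electronic energy at B3LYP-D3(BJ)/def2-SVP in the gas phase. The step has a reaction energy of -27.1 kcal/mol between the separate, relaxed molecules of the two sides, in electronic energy at ωB97M-V/def2-TZVP//B3LYP-D3(BJ)/def2-SVP in the gas phase. The blind forecast of -18.0 kcal/mol for the reaction energy in electronic energy between the separate, relaxed molecules of the two sides at ωB97M-V/def2-TZVP//B3LYP-D3(BJ)/def2-SVP in the gas phase came out 9.1 kcal/mol too high.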